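What could the forecaster see, and what could it not see? It saw the drawn structures, the list of bonds that change, and the question. It saw no energy, no length, no bond order. I start from the same place.

The reactant is `O=[CH:1][N:2]1CC(O)[CH2:6]1`. I read it as a four-membered ring that holds one nitrogen. That nitrogen, N2, carries a formyl group through C1. Next to N2 in the ring sits C6, and C6 bears H6. A hydroxyl group sits on the ring carbon opposite the nitrogen. The products are `C=O` and `O[C@H]1C=NC1`.

Now the bookkeeping. C1-H6 forms. C6-H6 breaks. N2-C1 breaks. C6-N2 rises to a double bond. With labels the whole change reads `O=[CH:1][N:2]1CC(O)[CH2:6]1>>O=[CH2:1].O[C@@H]1C[N:2]=[CH:6]1`. The reacting atoms are C6, N2, C1 and H6. They close a ring of four atoms at the transition state. I commit to that and move on.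

Next, the forecaster's line of thought. The forecaster reasoned that a hydrogen shared between two carbons in so tight a cycle should be costly. It reasoned that the amide bond would have partial double character in the reactant, so that it should need a long stretch. The forecaster thought the hydroxyl group would be a spectator. It expected the change from the saturated ring to the unsaturated one to push the barrier up. From these points the forecaster concluded that the barrier should lie where four-centre fragmentations of amides usually lie. For the geometry, it expected a strongly stretched N2-C1 bond and a partly made C1-H6 bond. The forecaster judged that cleavage and hydrogen transfer would both be advanced but unfinished, so that the transition state should be central.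

Now I turn to the calculation, one question at a time. I begin with geometry. How long is the amide bond to start with? The optimised structure has an N2-C1 distance of 1.35 Å at the reactant end of the path. At the saddle point I find an N2-C1 distance of 1.89 Å at the transition state. On this bond, the forecast of 1.90 Å for N2-C1 was 0.01 Å too long, which counts as a hit.

Then the hydrogen. It starts on C6, with a C6-H6 distance of 1.10 Å at the reactant end of the path. On the way across, the geometry shows a C6-H6 distance of 1.46 Å at the transition state and a C1-H6 distance of 1.31 Å. The forecast of 1.40 Å for C1-H6 was 0.09 Å too long, which counts as a hit. For reference, the finished bond in the product shows a C1-H6 distance of 1.12 Å at the product end of the path.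

Lengths are one measure. Bond orders are another, and I need a convention for them: the charges are IAO charges and the bond orders are of Wiberg's kind, in the IAO basis, at B3LYP-D3(BJ)/def2-SVP. For the hydrogen's new bond, C1-H6 has made 55% of its change in bond order at the transition state. For its old bond, C6-H6 has made 65% of its change in bond order. For the amide bond, N2-C1 has made 61% of its change in bond order. The ring bond that takes on imine character shows a C6-N2 bond order of 1.21. As a summary figure, the three forming and breaking bonds have made 60% of their change in bond order on average. I also note a synchronicity of 0.96 at the transition state, and the path has a single stage. Where on the path does the saddle point sit? The blind forecast that the transition state would be central does not hold: the saddle point is late.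

Only the energy is left. One convention is needed: barriers are counted from the minimum at the reactant end of the path; unless something else is named they are given in electronic energy, in the gas phase, at M06-2X/def2-TZVP//B3LYP-D3(BJ)/def2-SVP. The two ends of the path are separated by a reaction energy in electronic energy between the minima at the two ends of the path at M06-2X/def2-TZVP//B3LYP-D3(BJ)/def2-SVP in the gas phase that comes to 40.0 kcal/mol. The climb to the four-atom ring comes out as a 91.6 kcal/mol barrier in electronic energy above the minimum at the reactant end of the path at M06-2X/def2-TZVP//B3LYP-D3(BJ)/def2-SVP in the gas phase. As to the height, the blind forecast of 76.0 kcal/mol for the barrier in electronic energy above the minimum at the reactant end of the path at M06-2X/def2-TZVP//B3LYP-D3(BJ)/def2-SVP in the gas phase was 15.6 kcal/mol too low.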